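The question: in the step `C[C:1](N=[C:2](N)[NH2:8])=[C:5](C)C>>C[C:1]1([C:5](C)(C)[NH2:8])N=[C:2]1N`, which bonds change, and what correction and what margin go with its barrier? Sorted by what happens to the bonds, this step stands with steps that start from one molecule, from two public data sets, recomputed at one level, in which likewise a carbon-carbon bond forms, a carbon-nitrogen bond forms, a carbon-nitrogen bond breaks and a carbon-carbon double bond becomes a single bond. The class takes in which changing bonds share an atom and leaves out all else in a structure; in size the members go up to 10 non-hydrogen atoms. C1 carries a methyl group and the imine nitrogen, and it is double-bonded to C5. C5 carries two methyl groups. The imine nitrogen is double-bonded to C2, and C2 also carries two amino groups, one of which has N8 as its nitrogen. These atoms make up an open-chain guanidine with a trimethylvinyl group on its imine nitrogen. C2-C1 forms as a new bond between the two carbons that the imine nitrogen links. C2-N8 breaks, and C5-N8 forms as a new bond. C1-C5 drops to a single bond. At the saddle point the reacting atoms C1, C2, N8 and C5 form a ring of four atoms. The product is an azirine: its new three-membered ring consists of C1, C2 and the imine nitrogen. C2 now bears one amino group, C1 bears its methyl group and C5 outside the ring, and C5 bears N8 as an amino group beside its two methyl groups. Both barriers count from the minimum at the reactant end of the path, at B3LYP-D3(BJ)/def2-SVP in the gas phase, with geometries and harmonic frequencies of that level; in this class one molecule passes through the saddle point. Zero-point energy is what a molecule's vibrations keep at absolute zero; a barrier takes in its change from starting point to saddle point. A correction of -2.7 kcal/mol leads from this step's barrier of 96.3 kcal/mol in electronic energy to 93.6 kcal/mol with zero-point energy. 180 of this class's steps give a median correction of -2.0 kcal/mol; their middle four fifths span -3.8 kcal/mol to -1.2 kcal/mol; the step told here lies inside that range. Taking 2.0 kcal/mol off the electronic barrier of each of these steps gave the one with zero-point energy to within 1.8 kcal/mol in at least four cases in five: the margin to keep. On this step the rule predicts 94.3 kcal/mol, the calculation finds 93.6 kcal/mol, 0.7 kcal/mol away, inside the margin.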